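The question is how far along its path the saddle point of this step lies, and where that position stands among the steps of its class. In the drawn reaction `COC(OC)[C:8]([O:5][CH2:4][C:9]#[CH:7])=[CH2:3]>>COC(OC)[C:8](=[O:5])[CH2:3][CH:7]=[C:9]=[CH2:4]`, the one carbon group that sits on the reacting atoms from outside the chain is the dimethoxymethyl group on C8: a single carbon bearing two methoxy groups and one hydrogen. The other reacting carbons carry hydrogen alone: C3 is a methylene end with two hydrogens, C4 is a methylene with two hydrogens, C7 is an alkyne end with one hydrogen, and C9 carries none.

The step drawn here, read from left to right, is a propargyl Claisen-type [3,3]-sigmatropic rearrangement to an allene.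

In the reactant `[CH:7]#[C:9][CH2:4][O:5][C:8](=[CH2:3])C(OC)OC`, C8 is doubly bonded to C3 and singly bonded to O5. O5 links on to C4, the methylene of the propargyl unit, and C4 is joined to C9, which is triply bonded to C7. The reacting chain thus runs C3, C8, O5, C4, C9, C7, with the dimethoxymethyl group branching off at C8.

The product `[CH2:4]=[C:9]=[CH:7][CH2:3][C:8](=[O:5])C(OC)OC` is a ketone. C8 is doubly bonded to O5, C3 stands as a methylene between C8 and C7, and C7, C9 and C4 make up the allene, with C4 as its methylene end.

Reading one structure against the other, one bond forms and one breaks: C3-C7 forms and joins the two ends of the chain, and O5-C4 breaks and parts the oxygen from the propargyl methylene. In the same step, C8-O5 rises to a double bond, C3-C8 drops to a single bond, C4-C9 rises to a double bond, and C9-C7 drops to a double bond. The ring of six atoms at the saddle point runs C3, C8, O5, C4, C9, C7 and back to C3.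

No hydrogen changes its carbon: C3 and C4 keep two each and C7 keeps one. The two methoxy groups and the carbon that bears them stand as drawn on both sides, attached to C8 throughout.

At B3LYP-D3(BJ)/def2-SVP in the gas phase: electronic energies, counted from the minimum at the reactant end of the path; a bond's progress is the share made of its change in Wiberg bond order between the path's two ends. The step has a barrier of 25.1 kcal/mol and a reaction energy of -26.0 kcal/mol. The saddle point in numbers: C3-C7 2.13 Å (bond order 0.37) and O5-C4 1.73 Å (bond order 0.58). There the two forming and breaking bonds have come 38% of their way on the mean; in its class, 206 steps computed alike, the median is 39% and eight of ten lie between 35% and 40%: this step lies inside that span. Of these steps the half with a reaction energy of -23.6 kcal/mol or under has its saddle points at a median of 38%, the other half at 40%: in this class the bonds have come less far at the saddle points of the more downhill steps; this step is of the more downhill half. Beside two other classes computed alike, from the most downhill on, each with its median reaction energy and the median of how far the bonds have come at its saddle points: a 1,3-dipolar cycloaddition of a nitrile sulfide to an alkyne, 395 steps: -75.2 kcal/mol, 18%; this step's class, 206 steps: -23.6 kcal/mol, 39%; a loss of dinitrogen from a 2,5-disubstituted tetrazole to a nitrile imine, 328 steps: +20.2 kcal/mol, 68%. Within 4 points of the median of this step's class: there lie eight of ten or more of its steps, and so much a next step of the class has to allow for; less far the more downhill that next step is.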